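The bonds to be made and broken can be read straight from the labels in this drawing: `C[C:2]([C-:9](C#N)[N+:3](Cc1ccccc1)=[CH2:5])=[O:6]>>C[C:2]1=[C:9](C#N)[N:3](Cc2ccccc2)[CH2:5][O:6]1`. C5-O6 is the one new bond, and no bond is drawn as breaking outright. On the left, C9 carries the negative charge and the cyano group. N3 carries the positive charge, the benzyl group and a double bond to C5, and C2 carries the methyl group and a double bond to O6. Going across the arrow, N3-C5 drops to a single bond, C2-O6 drops to a single bond, and C9-C2 rises to a double bond. The product is neutral and holds a five-membered ring. The step drawn here, read from left to right, is a ring closure of an acyl azomethine ylide to a 4-oxazoline.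

When I plan a reaction I ask for one barrier, yet one saddle point can be quoted as several numbers. How high is the climb here? And what happens to that number when the kind of energy changes, or the method used on the same structures? Some ground rules come before any figure. The setting, unless another is named: electronic energy, ωB97M-V/def2-TZVP//B3LYP-D3(BJ)/def2-SVP, the gas phase, with a barrier measured from the reactant at its lowest located minimum.

On that footing, the ring closure has a barrier of 5.8 kcal/mol above the reactant at its lowest located minimum, in electronic energy at ωB97M-V/def2-TZVP//B3LYP-D3(BJ)/def2-SVP in the gas phase. Next I add the vibrational terms one at a time. With zero-point energy included, the step has a barrier of 5.8 kcal/mol above the reactant at its lowest located minimum, in electronic energy with zero-point energy at ωB97M-V/def2-TZVP//B3LYP-D3(BJ)/def2-SVP in the gas phase. Enthalpy gives a barrier of 5.4 kcal/mol above the reactant at its lowest located minimum, in enthalpy at ωB97M-V/def2-TZVP//B3LYP-D3(BJ)/def2-SVP in the gas phase.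

The next figure is the one that enters a rate constant: the height of the climb with heat and molecular motion counted in. For this step the calculation puts it at a barrier of 6.3 kcal/mol above the reactant at its lowest located minimum, in free energy (harmonic, 1 atm) at ωB97M-V/def2-TZVP//B3LYP-D3(BJ)/def2-SVP in the gas phase. A different treatment of the low modes gives a barrier of 6.3 kcal/mol above the reactant at its lowest located minimum, in free energy (low modes after Grimme, 1 atm) at ωB97M-V/def2-TZVP//B3LYP-D3(BJ)/def2-SVP in the gas phase. A change of standard state gives a barrier of 6.3 kcal/mol above the reactant at its lowest located minimum, in free energy (harmonic, 1 M) at ωB97M-V/def2-TZVP//B3LYP-D3(BJ)/def2-SVP in the gas phase. With both changes in place, the step has a barrier of 6.3 kcal/mol above the reactant at its lowest located minimum, in free energy (low modes after Grimme, 1 M) at ωB97M-V/def2-TZVP//B3LYP-D3(BJ)/def2-SVP in the gas phase.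

Now the method. The atoms stay where they are and only the energy evaluation is swapped. Keeping the structures of the saddle point and of the minima on both sides as B3LYP-D3(BJ)/def2-SVP gave them, the barrier in electronic energy above the reactant at its lowest located minimum in the gas phase is 7.6 kcal/mol at B3LYP-D3(BJ)/def2-SVP, 8.4 kcal/mol at M06-2X/6-311+G(d,p), 8.4 kcal/mol at M06-2X/6-31G(d) and 5.8 kcal/mol at ωB97M-V/def2-TZVP. Two direct comparisons with the method that made the structures belong here. With B3LYP-D3(BJ)/def2-SVP as the reference, M06-2X/6-311+G(d,p)//B3LYP-D3(BJ)/def2-SVP moves the barrier, counted from the reactant at its lowest located minimum, by no more than 0.8 kcal/mol, in electronic energy in the gas phase: the two values count as about the same. Likewise, with B3LYP-D3(BJ)/def2-SVP as the reference, M06-2X/6-31G(d)//B3LYP-D3(BJ)/def2-SVP moves the barrier, counted from the reactant at its lowest located minimum, by no more than 0.8 kcal/mol, in electronic energy in the gas phase: the two values count as about the same.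

That leaves the far side of the saddle point, where the ring is closed. The step has a reaction energy that comes to -11.3 kcal/mol between the minima at the two ends of the path, in electronic energy at ωB97M-V/def2-TZVP//B3LYP-D3(BJ)/def2-SVP in the gas phase. The path shows a reaction energy that comes to -4.8 kcal/mol between the minima at the two ends of the path, in electronic energy at B3LYP-D3(BJ)/def2-SVP in the gas phase.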